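Notes on the selenium step, for later. Start at the reactant end of the path, with the reactant as drawn: `CO[CH2:8][C:1]1([Se@:5](C)=[O:9])CCCC1`. The ring has five carbons. C1 is the ring carbon that bears selenium, Se5, and it also bears C8. Se5 carries a methyl group and a doubly bonded oxygen, O9. C8 carries a methoxy group and two hydrogens, one of them H8. Walking the bonds from H8 goes through C8, C1 and Se5 to O9.

The whole reaction as drawn: `CO[CH2:8][C:1]1([Se@:5](C)=[O:9])CCCC1>>CO[CH:8]=[C:1]1CCCC1.C[Se:5][OH:9]`. As drawn, from left to right, this step is a selenoxide syn elimination.

Reading the two sides against each other, H8-O9 forms, H8-C8 breaks and C1-Se5 breaks. C8-C1 rises to a double bond, and Se5-O9 drops to a single bond. One product is `CO[CH:8]=[C:1]1CCCC1`, with the ring kept and the methoxy group on C8. The other is `C[Se:5][OH:9]`, where Se5 holds the methyl group and O9, and O9 holds the former H8. The ring carbons other than C1 and the methoxy group are drawn alike on both sides.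

Conventions for everything below: unless something else is named, barriers are counted from the minimum at the reactant end of the path and given in electronic energy, in the gas phase, at B3LYP-D3(BJ)/def2-SVP. Bond orders are Wiberg bond orders in the IAO basis.

The atoms to watch are H8, C8 and O9 for the transfer of hydrogen, and C1 and Se5 for the other break. In the calculation, the point at 3% of the stretch of the path in which the bonds change has an electronic energy at B3LYP-D3(BJ)/def2-SVP in the gas phase of 6.5 kcal/mol above the minimum at the reactant end of the path, with 2.04 Å for H8-O9 (bond order 0.05), 1.11 Å for H8-C8 (0.89), 2.23 Å for C1-Se5 (0.71).

Where does the transition state lie? The transition state lies at 62% of the stretch of the path in which the bonds change. The climb to it comes out as a 17.8 kcal/mol barrier in electronic energy above the minimum at the reactant end of the path at B3LYP-D3(BJ)/def2-SVP in the gas phase. Beside that stands a 27.4 kcal/mol barrier in electronic energy above the minimum at the reactant end of the path at ωB97M-V/def2-TZVP//B3LYP-D3(BJ)/def2-SVP in the gas phase. The path runs in one stage.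

How far have the bonds come there? Judged by how far the bond changes have come at the transition state, 45% on average (under 40% early, over 60% late), the transition state is central; the per cent of the stretch says where it lies on the way, which is another measure.

Do H8-C8 and H8-O9 change together or one after the other? Along the path H8-C8 and H8-O9 change together. And how do these two compare at the transition state? At the transition state, H8-C8 and H8-O9 are about equally far along. And C1-Se5, where along the stretch does it reach its midpoint? C1-Se5 is half changed at 60% of the stretch of the path in which the bonds change.

Then back to H8, C8 and O9, with C1 and Se5 alongside. On the calculated path, the point at 75% of the stretch of the path in which the bonds change has an electronic energy at B3LYP-D3(BJ)/def2-SVP in the gas phase of 9.8 kcal/mol above the minimum at the reactant end of the path, with 1.02 Å for H8-O9 (bond order 0.70), 1.63 Å for H8-C8 (0.17), 2.68 Å for C1-Se5 (0.16). The point at 75% of that stretch is not the path's end: its energy stands 21.8 kcal/mol above the minimum at the product end of the path. The step as a whole has a -12.0 kcal/mol reaction energy in electronic energy between the minima at the two ends of the path at B3LYP-D3(BJ)/def2-SVP in the gas phase.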